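`[BH3-:1][NH3+:5].CCCC[C:6](C)=[O:7]>>[BH2:1][NH2:5].CCCC[C@@H:6](C)[OH:7]`

`[BH3-:1][NH3+:5].C[C:6](CC1OCCO1)=[O:7]>>[BH2:1][NH2:5].C[C@@H:6](CC1OCCO1)[OH:7]`

The pair shown is made of two reactions of a single class: from left to right as drawn, a transfer of two hydrogens from an amine borane to a carbonyl group each time.

Where the propyl member carries a propyl group, the 1,3-dioxolan-2-yl member carries a 1,3-dioxolan-2-yl group, and that is the single change between the two drawings. This group is a saturated ring of five atoms, three carbons and two oxygens, attached through the carbon that lies between the two oxygens. On the left-hand side of each reaction stand the amine borane, which bears H1 on B1 and H5 on N5, and a ketone, whose C6 is doubly bonded to O7. On the right-hand side stand a boron-nitrogen compound lacking H1 and H5, and a secondary alcohol. In both members the right-hand side has two bonds that the left-hand side lacks, H1-C6 and H5-O7. The bonds B1-H1 and H5-N5 are gone, and C6-O7 drops to a single bond. The changed group stands neither on an atom whose bonds change nor next to one: a methylene carbon separates it from C6, on the left-hand side and on the right-hand side alike.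

Reactants and products keep their gas-phase structures, and the solvent model is applied to these in a single-point calculation; lower means more negative or less positive, and a lower member is named only where the two differ by more than 1.0 kcal/mol; right-hand side less left-hand side, taken between the separate, relaxed molecules of the two sides: that is either member's reaction energy; the reaction energies compared are electronic ones, from the single level B3LYP-D3(BJ)/def2-SVP.

For the reaction energy in the gas phase the calculation returns -16.9 kcal/mol for the propyl member and -21.0 kcal/mol for the 1,3-dioxolan-2-yl member: a difference of 4.1 kcal/mol, and the 1,3-dioxolan-2-yl member lies lower.

Taken in a conductor-like polarizable continuum model of toluene, the reaction energy is -10.8 kcal/mol in the propyl member's case and -14.6 kcal/mol in the 1,3-dioxolan-2-yl member's: the 1,3-dioxolan-2-yl member is lower in reaction energy by 3.8 kcal/mol.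

The difference, the 1,3-dioxolan-2-yl member's reaction energy less the propyl member's, is what a formal exchange would cost or give: the 1,3-dioxolan-2-yl member's reaction forwards together with the propyl member's backwards.

From the gas phase to the conductor-like model of toluene, +6.1 kcal/mol is the shift of the propyl member's reaction energy and +6.4 kcal/mol that of the 1,3-dioxolan-2-yl member's; the difference was -4.1 kcal/mol and becomes -3.8 kcal/mol: a change of 0.3 kcal/mol.

Within the class (271 counted pairs from 249 reactions), the median sizes are 5.8 kcal/mol for the shift of a reaction energy and 0.4 kcal/mol for the change of a difference; in eight pairs out of ten the change stays at 0.7 kcal/mol or less; 198 pairs can be ranked in the gas phase, and in the conductor-like model of toluene the ranking is unchanged in 190, reversed in none and lost, as too close, in 8; this pair is part of that count.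

For a pair of the class that was not counted, estimate the difference in the conductor-like model of toluene by the one in the gas phase; eight times out of ten the two lie within 0.7 kcal/mol; the lower member stays the lower in 190 of 198 pairs that can be ranked; single reaction energies are shifted at least twice as much, 5.8 kcal/mol against 0.4 kcal/mol in the median; whether the continuum model is right in itself, these counts do not say.

This pair: a change of 0.3 kcal/mol in the difference, within the 0.7 kcal/mol that covers eight pairs in ten; the ranking is the same both times: the 1,3-dioxolan-2-yl member lies lower in the gas phase and in the conductor-like model of toluene.

How often such an estimate holds was counted on some computed cases of the class; for further cases it may hold less often.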